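`O[C:5](O)=[O:1].C[C:4](C)=[NH:8]`

Let us begin with the ring of four atoms at the saddle point: N8, C5, O1 and C4. On the board we have `[O:1]=[C:5](O)O` meeting `C[C:4](C)=[NH:8]`, and the product is `C[C:4]1(C)[NH:8][C:5](O)(O)[O:1]1`. Two bonds form. N8-C5 is a new bond, and C4-O1 is a new bond. C5-O1 drops to a single bond, and C4-N8 drops to a single bond. C5 keeps its two hydroxyl groups, C4 keeps its two methyl groups, and N8 keeps its hydrogen.

The saddle point and the minima on both sides are optimised at B3LYP-D3(BJ)/def2-SVP, and every other level here is a single point on those structures. So we hold the structures still and change only the level. What does each change of level do to the barrier of this step? In which direction does each shift go, and by how much? How high is the barrier at each of the four levels?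

We need our convention on the board before any energy: the level is B3LYP-D3(BJ)/def2-SVP in the gas phase and the energies are given in electronic energy, unless something else is named; a barrier is counted from the separated molecules.

We take the shifts now, beginning with the level that shares its basis set with the geometry's own level. There, going from B3LYP-D3(BJ)/def2-SVP to B3LYP/def2-SVP//B3LYP-D3(BJ)/def2-SVP, in electronic energy in the gas phase, raises the barrier, counted from the separated molecules, by 5.2 kcal/mol.

Two levels remain, and they share a basis set of their own. For the first of the pair, going from B3LYP-D3(BJ)/def2-SVP to M06-2X/def2-TZVP//B3LYP-D3(BJ)/def2-SVP, in electronic energy in the gas phase, raises the barrier, counted from the separated molecules, by 2.7 kcal/mol. For the second, going from B3LYP-D3(BJ)/def2-SVP to ωB97M-V/def2-TZVP//B3LYP-D3(BJ)/def2-SVP, in electronic energy in the gas phase, moves the barrier, counted from the separated molecules, by 0.7 kcal/mol, which counts as about the same.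

With the shifts written down, we turn to the barriers themselves, keeping the same order of levels and putting the geometry's own level at the top of the column. The top entry is a 44.1 kcal/mol barrier in electronic energy above the separated molecules at B3LYP-D3(BJ)/def2-SVP in the gas phase. Beneath it we write a 49.3 kcal/mol barrier in electronic energy above the separated molecules at B3LYP/def2-SVP//B3LYP-D3(BJ)/def2-SVP in the gas phase. The next line carries a 46.9 kcal/mol barrier in electronic energy above the separated molecules at M06-2X/def2-TZVP//B3LYP-D3(BJ)/def2-SVP in the gas phase. The column closes with a 44.9 kcal/mol barrier in electronic energy above the separated molecules at ωB97M-V/def2-TZVP//B3LYP-D3(BJ)/def2-SVP in the gas phase.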